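`N[CH:4]([NH:3][NH2:6])[CH3:9]`

C9-H6 has to be made, C4-C9 and N6-H6 have to be broken: where do you find those atoms? Read them off the reaction: `N[CH:4]([NH:3][NH2:6])[CH3:9]>>[H]/[N:6]=[NH+:3]/[CH-:4]N.[CH4:9]`. In this step, as in every member of its class, a carbon-hydrogen bond forms, a carbon-carbon bond breaks, a hydrogen-nitrogen bond breaks and a nitrogen-nitrogen single bond becomes a double bond; the members are steps that start from one molecule, all from a public data set and recomputed here. Of a structure only the changing bonds, and which of them have an atom in common, decide on membership; 10 non-hydrogen atoms is the largest member's size.

Start with the reactant, `[CH3:9][CH:4](N)[NH:3][NH2:6]`. What is it? An open chain, with no ring and no formal charge. C4 carries one hydrogen, an amino group, the methyl carbon C9 and N3. N3 bears one hydrogen and is joined to N6, the end of the chain. N6 bears two hydrogens, and H6 is one of them.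

Which atoms do the changing bonds share? Look at C9 and H6: each stands in two of the three bonds you began with. C4-C9 breaks, N6-H6 breaks, and the new bond C9-H6 forms. That new bond gives you methane, `C`. And what is the other product, `[H]/[N:6]=[NH+:3]/[CH-:4]N`? New in it is the double bond between the two nitrogens. N6 now bears a single hydrogen. N3 bears one hydrogen and a formal positive charge. C4 bears one hydrogen, the amino group, N3 and a formal negative charge. You now have two formal charges on neighbouring atoms, N3 and C4, in a molecule that is neutral overall.

The two barriers told here count from the minimum at the reactant end of the path; in this class one molecule passes through the saddle point; all at B3LYP-D3(BJ)/def2-SVP, geometries and harmonic frequencies too, as an ideal gas at 298.15 K and 1 atm. Three terms lead from the electronic barrier to the free energy of activation: zero-point energy, thermal enthalpy, and minus the temperature times the entropy, each as a change. In electronic energy the barrier is 59.0 kcal/mol, in free energy 53.1 kcal/mol: this step's correction comes to -5.9 kcal/mol. The entropy term alone comes to -0.9 kcal/mol: a single molecule keeps its translation and nearly all its rotation on the way to the saddle point. 51 steps of the class are counted: their median correction is -5.5 kcal/mol, and four of five run from -6.5 kcal/mol to -4.6 kcal/mol; this step's correction lies inside that range. A margin of 1.0 kcal/mol around the electronic barrier less 5.5 kcal/mol took in at least four in five of these steps: keep it for a further step. Applied here the rule yields 53.5 kcal/mol, the calculation 53.1 kcal/mol; that leaves 0.4 kcal/mol, which is inside the margin. On the same geometries the more reliable ωB97M-V/def2-TZVP gives this step an electronic barrier of 66.6 kcal/mol.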